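Reaction for these notes: `o1c(ccc1C[N:7]1CCC(=NOC)CC1)[N+]([O-])=O.[Br:1][CH2:6]c1ccc(cc1)F>>[O-][N+](=O)c1ccc(o1)C[N+:7]1(CCC(CC1)=NOC)[CH2:6]c1ccc(F)cc1.[Br-:1]`.

The forecaster reasoned at first sight that two neutral partners would give a quaternary ammonium cation and a bromide anion. In kind, the step is a displacement of halide from an alkyl halide by a tertiary amine. Read off the drawing: N7-C6 forms, C6-Br1 breaks, and N7 carries a formal plus charge in the product while Br1 appears as bromide.

The forecaster argued that only attraction within the developing ion pair would stabilise this charge separation. It expected a late transition state, with the carbon-bromine bond well stretched and the new nitrogen-carbon bond fairly advanced. The benzylic carbon should help, since the ring could delocalise charge on C6. The forecaster expected this to loosen the transition state and lower the barrier. N7 was thought to be a weaker nucleophile, since the nitrofuranylmethyl group should withdraw electron density. The forecaster assumed that the para fluorine would have little net effect. The forecaster judged the oxime ether too remote to matter. The forecaster weighed these effects into an electronic estimate and expected free energy corrections to add to it. For the geometry it expected the carbon-bromine bond to be stretched well past its normal value. The forecaster pictured the forming N7-C6 bond as longer than its final value, for a late but benzylically loosened transition state.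

The energies and coordinates were taken from OrbMol v2, which is a neural network potential. Energies next: the zero is the complex of the two partners, with gas-phase free energy (1 atm, 298 K, low modes after Grimme), if nothing else is said. Now the height of the step. The computation returns a 33.2 kcal/mol barrier. The blind forecast of 21.0 kcal/mol for the barrier lies 12.2 kcal/mol under the calculated value. The path started from one initial conformer.

On to the geometry of the saddle point. Wiberg bond orders and charges come from GFN2-xTB. The three reacting atoms show an angle N7-C6-Br1 of 160° at the saddle. The two changing bonds carry an N7-C6 bond order of 0.38 at the saddle point and a C6-Br1 bond order of 0.41.

Now the lengths, with the bond to bromine up for comparison. The reactants carry C6-Br1 at 1.96 Å at the path's reactant end. The computed structure shows a C6-Br1 separation of 2.60 Å at the saddle point. The guess of 2.55 Å for C6-Br1 is 0.05 Å shorter than the calculated value.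

Turning to the new bond, the product carries an N7-C6 length of 1.53 Å in the path's last minimum. Opposite that stands N7-C6 at 1.96 Å at the saddle point. The guess of 2.05 Å for N7-C6 is 0.09 Å longer than the calculated value. The potential aims to copy ωB97M-V with def2-TZVPD.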